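`O=[C:6]=[C:9](Cl)Cl.CC[C:8]#[C:7]C1CCC1`

What does exchanging the group on C7 of the alkyne, cyclobutyl in one reaction and chloro in the other, do to the addition of a ketene across the triple bond?

Both reactions use the same ketene, `O=C=C(Cl)Cl`, and in both the alkyne carries an ethyl group on C8. The cyclobutyl member runs as `O=[C:6]=[C:9](Cl)Cl.CC[C:8]#[C:7]C1CCC1>>CC[C:8]1=[C:7](C2CCC2)[C:6](=O)[C:9]1(Cl)Cl`. The chloro member is drawn alike, with `CC[C:8]#[C:7]Cl` as its alkyne. In each reaction two bonds form, C9-C8 and C6-C7, and C9-C6, the carbon-carbon double bond of the ketene, drops to a single bond, while C7-C8, the triple bond of the alkyne, drops to a double bond. The product of each reaction holds a new four-membered ring, with a ketone and a pair of chlorine atoms on neighbouring ring carbons.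

The one difference is the group on C7, and it sits directly on a reacting atom, one that gains a bond in the step. The open questions are these. How high does each barrier stand? How far has each new bond come at the transition state? Where does each reaction end?

The setting, unless another is named: electronic energy, ωB97M-V/def2-TZVP//B3LYP-D3(BJ)/def2-SVP, the gas phase, with a barrier measured from the complex of the two partners. In the calculation, going from the chloro member to the cyclobutyl member lowers the barrier in electronic energy above the complex of the two partners at ωB97M-V/def2-TZVP//B3LYP-D3(BJ)/def2-SVP in the gas phase by 3.8 kcal/mol, from 19.3 kcal/mol to 15.5 kcal/mol.

For the transition states, charges are IAO charges and bond orders are Wiberg bond orders in the IAO basis, at B3LYP-D3(BJ)/def2-SVP. The group stands on C7. The bond to take up next is C6-C7, the new bond at that atom. How far has it come? The share of its change in bond order that C6-C7 has made at the transition state of the cyclobutyl member, 58%, is larger than that at the transition state of the chloro member, 42%. The other new bond is C9-C8. Which of the two has come further in each member? At the transition state of the cyclobutyl member, C6-C7 is further along than C9-C8, and C6-C7 is further along than C9-C8 at the transition state of the chloro member. As for the place on the path, the transition state is early in both members.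

On the ketene side, the two members are about the same in the share of its change in bond order that C9-C8 has made, the charge on C9 and the charge on C6, all at the transition state. What charge does C7 carry in each member? The charge on C7 at the transition state of the chloro member, -0.09 e, is more negative than that at the transition state of the cyclobutyl member, -0.01 e. Next to it, C8 shows 0.08 e on C8 at the transition state of the chloro member and 0.10 e on C8 at the transition state of the cyclobutyl member.

Where does each reaction end? From the calculation, the reaction energy in electronic energy between the minima at the two ends of the path at ωB97M-V/def2-TZVP//B3LYP-D3(BJ)/def2-SVP in the gas phase for the chloro member, -59.0 kcal/mol, is lower than that for the cyclobutyl member, -53.2 kcal/mol.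

Does the share of its change in bond order that C6-C7 has made go along with the barrier in this pair?

In this pair the lower barrier in electronic energy above the complex of the two partners at ωB97M-V/def2-TZVP//B3LYP-D3(BJ)/def2-SVP in the gas phase goes with the larger share of its change in bond order that C6-C7 has made at the transition state.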